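Trust the drawing and nothing else, for now. The claim on the table is this: `COC(=O)[N:7]=[N+:8]=[N-:5].Clc1ccc([C:6]#[CH:9])cc1>>COC(=O)[n:7]1[n:8][n:5][cH:9][c:6]1-c1ccc(Cl)cc1`.

Read the left side atom by atom. N7 carries the ester group, whose carbonyl carbon also holds a methoxy group, and N7 is joined to N8, the middle nitrogen of the chain. N5 stands at the free end of that chain and bears the formal negative charge, while N8 bears the formal positive one. The other molecule ends in C9, which holds one hydrogen besides its link to C6. C6 carries the chlorophenyl ring. On the right side the same groups return: the ester group stays on N7, the chlorophenyl ring stays on C6, and the hydrogen stays on C9. The drawn product holds a five-membered ring. Two bonds form, N7-C6 and N5-C9, and each joins one end of the nitrogen chain to one end of the triple bond. The nitrogen with the ester group meets the carbon with the ring, and the free nitrogen meets the carbon with the hydrogen.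

As drawn, from left to right, this step is a 1,3-dipolar cycloaddition of an azide to an alkyne.

The drawing stops there, and what lies between its two sides has to be checked claim by claim. Any number needs its terms. The setting, unless another is named: electronic energy, B3LYP-D3(BJ)/def2-SVP, the gas phase, with a barrier measured from the complex of the two partners. Bond orders are Wiberg bond orders in the IAO basis and charges are IAO charges.

Now the two gaps that have to close. How far does N5 stand from C9, and N7 from C6? The point at 2% of the stretch of the path in which the bonds change has an electronic energy at B3LYP-D3(BJ)/def2-SVP in the gas phase of 15.9 kcal/mol above the complex of the two partners, with 2.50 Å for N7-C6 (bond order 0.06), 2.45 Å for N5-C9 (0.09).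

The summit is the next thing to challenge. Where does the transition state lie? The transition state is reached at 29% of the stretch of the path in which the bonds change. How far have the bond changes come at that place? Judged by how far the bond changes have come at the transition state, 23% on average (under 40% early, over 60% late), the transition state is early; the per cent of the stretch says where it lies on the way, which is another measure. And how high is it? The climb comes out as a barrier that comes to 22.3 kcal/mol in electronic energy above the complex of the two partners at B3LYP-D3(BJ)/def2-SVP in the gas phase. Beside it, as a second reading, stands a barrier that comes to 27.3 kcal/mol in electronic energy above the complex of the two partners at ωB97M-V/def2-TZVP//B3LYP-D3(BJ)/def2-SVP in the gas phase.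

Now N5-C9 and N7-C6 themselves. Do they change together, or one after the other? Along the path N5-C9 changes before N7-C6. At which place does each reach the middle of its change? N5-C9 reaches half of its change at 45% of the stretch of the path in which the bonds change, and N7-C6 reaches half of its change at 63% of that stretch. The path runs in one stage.

Take N5-C9 and N7-C6 once more, beyond the transition state. What lengths and bond orders do they have there? The point at 76% of the stretch of the path in which the bonds change has an electronic energy at B3LYP-D3(BJ)/def2-SVP in the gas phase of 12.8 kcal/mol below the complex of the two partners, with 1.83 Å for N7-C6 (bond order 0.78), 1.44 Å for N5-C9 (1.13). The path goes on beyond the point at 76% of that stretch: the energy there is still 41.2 kcal/mol above the minimum at the product end of the path. The calculation gives a reaction energy that comes to -54.0 kcal/mol in electronic energy between the minima at the two ends of the path at B3LYP-D3(BJ)/def2-SVP in the gas phase.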